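`COC[C:5]([C-:7](C#N)[N+:8](C)=[CH2:9])=[O:4]>>COC[C:5]1=[C:7](C#N)[N:8](C)[CH2:9][O:4]1`

`C[N+:8](=[CH2:9])[C-:7](C#N)[CH:5]=[O:4]>>C[N:8]1[CH2:9][O:4][CH:5]=[C:7]1C#N`

One class holds both reactions shown: taken from left to right as drawn, either one is a ring closure of an acyl azomethine ylide to a 4-oxazoline.

The methoxymethyl member and the hydrogen member are built on the same chain of atoms, O4, C5, C7, N8 and C9, and the same bonds change in both. On the left-hand side each is an open chain carrying charges: N8 has a formal positive charge and a methyl group and is double-bonded to the methylene carbon C9; C7, next to it, has a formal negative charge and a cyano group; C5 is a carbonyl carbon with O4 as its oxygen. On the right-hand side each is a neutral five-membered ring. The new bond is C9-O4, which joins the oxygen to the methylene carbon and closes the ring. N8-C9 drops to a single bond, C5-O4 drops to a single bond, and C7-C5 rises to a double bond, the one carbon-carbon double bond of the ring. The two formal charges are gone. The one changed group stands on C5: a methoxymethyl group in the methoxymethyl member, a hydrogen atom in the hydrogen member. On both sides of each reaction, that group is attached directly to an atom whose bonds change.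

The same structures, those optimised in the gas phase, are used in both media; only the medium changes; the reaction energies stay electronic and at B3LYP-D3(BJ)/def2-SVP; lower means more negative or less positive, and a lower member is named only where the two differ by more than 1.0 kcal/mol; either member's reaction energy is a difference between the reactant and the product, each at its lowest located minimum: right-hand side less left-hand side.

The reaction energies in the gas phase are -2.6 kcal/mol (the methoxymethyl member) and -0.3 kcal/mol (the hydrogen member): a difference of 2.3 kcal/mol, and the methoxymethyl member lies lower.

The methoxymethyl member has a reaction energy of 1.0 kcal/mol in a conductor-like polarizable continuum model of acetonitrile, the hydrogen member one of 3.9 kcal/mol: a difference of 2.9 kcal/mol, and the methoxymethyl member lies lower.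

Subtracting the methoxymethyl member's reaction energy from the hydrogen member's gives the energy of a formal exchange: the hydrogen member's reaction forwards, the methoxymethyl member's backwards.

From the gas phase to the conductor-like model of acetonitrile, +3.6 kcal/mol is the shift of the methoxymethyl member's reaction energy and +4.2 kcal/mol that of the hydrogen member's; that takes the difference from +2.3 kcal/mol to +2.9 kcal/mol: a change of 0.6 kcal/mol.

Within the class (30 counted pairs from 33 reactions), a pair's difference changes by a median of 0.6 kcal/mol, against 4.0 kcal/mol for a reaction energy alone, both as sizes; in eight pairs out of ten the change is 0.7 kcal/mol or less; of 23 pairs with a lower member in the gas phase, that member is still the lower in the conductor-like model of acetonitrile in 21, the other one in none, and the call is too close in 2; this pair was itself counted for the class.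

For a pair of the class that was not counted, the difference in the gas phase is kept as the estimate in the conductor-like model of acetonitrile, with 0.7 kcal/mol either way covering eight cases out of ten; in 21 of the 23 ranked pairs the lower member stays the same; for a single reaction energy the median shift is 4.0 kcal/mol: at least twice a difference's 0.6 kcal/mol; whether the continuum model is right in itself, these counts do not say.

In this pair the difference changes by 0.6 kcal/mol, within the rule's 0.7 kcal/mol; and the methoxymethyl member keeps the lower reaction energy from the gas phase to the conductor-like model of acetonitrile.

How often such an estimate holds was counted on some computed cases of the class; for further cases it may hold less often.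

The gas-phase reaction energies are better taken from ωB97M-V/def2-TZVP, which on the same geometries gives -8.9 kcal/mol for the methoxymethyl member and -7.3 kcal/mol for the hydrogen member. In acetonitrile that makes -5.3 kcal/mol for the methoxymethyl member and -3.1 kcal/mol for the hydrogen member, which is downhill, not uphill.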